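`CC(C)[C:4]#[CH:1].Cl[B:2](Cl)[Cl:9]`

Which bonds have to be made and broken between C4, C1, B2 and Cl9 in `CC(C)[C:4]#[CH:1].Cl[B:2](Cl)[Cl:9]>>CC(C)/[C:4](=[CH:1]/[Cl:9])[B:2](Cl)Cl`, and what barrier does the calculation give for that step?

As drawn, from left to right, this step is a haloboration of an alkyne, boron and the halogen adding to one side over four centres.

C4-B2 and C1-Cl9 are the bonds to be made and B2-Cl9 is the bond to be broken, with Cl9 passing from B2 to C1. The alkyne is a terminal one: C1 bears a hydrogen, and C4 bears an isopropyl group. Its partner is boron trichloride, with three chlorines on B2, and Cl9 is one of them. C4-C1 is a triple bond in the alkyne and a double bond in the product. In the product, B2 bears two chlorines and C4, and C1 bears Cl9 and a hydrogen.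

The level is B3LYP-D3(BJ)/def2-SVP throughout, and the kind of energy is electronic; the geometries are those optimised in the gas phase, and a solvent model enters by single-point energies on them; a barrier is counted from the separated molecules. In the gas phase this step's barrier is 12.8 kcal/mol; in a conductor-like polarizable continuum model of acetonitrile it is 9.5 kcal/mol: a change of -3.3 kcal/mol. Across the 56 steps counted in this class, the median of the shifts is -3.3 kcal/mol, and -5.6 kcal/mol to -1.0 kcal/mol is the span of eight in ten; this step is one of the counted; it lies within that span. Turning to a further step of this class, its barrier in the gas phase less 3.3 kcal/mol stands for the one in the conductor-like model of acetonitrile; the margin that goes with the estimate is 2.3 kcal/mol, the span's greatest distance from the median; what the margin covers is the shift's spread among the counted steps, not a model's error; at 2.3 kcal/mol the margin is over half of the median's 3.3 kcal/mol: the rule says which way the barrier shifts rather than how far. Put to this step, the rule gives 12.8 kcal/mol less 3.3 kcal/mol, or 9.5 kcal/mol: to the tenth the barrier computed in the conductor-like model of acetonitrile; had nothing been taken off, 3.3 kcal/mol would lie between the two.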